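What is the barrier of the step `C[C:8](=[C:6](N)N)/[CH:9]=[CH:2]\N>>C[C:8]1=[CH:9][CH:2](N)[C:6]1(N)N` at two levels of calculation, where does it stand among the steps of its class, and what is to be allowed for on a next step of that class? C6-C2 has to form as a new bond, C6-C8 and C9-C2 each drop to a single bond, and C8-C9 rises to a double bond. In this step, as in every member of its class, a carbon-carbon bond forms, a carbon-carbon single bond becomes a double bond and two carbon-carbon double bonds become single bonds; the members are steps that start from one molecule, all from a public data set and recomputed here. The sorting looks at the changing bonds and at which of them share an atom, at nothing beyond in the molecule; the members hold up to 10 non-hydrogen atoms. The reactant is an open-chain diene: a chain of four carbons, C6, C8, C9 and C2, with a double bond at each end and the single bond C8-C9 in the middle. C6, at one end of the chain, carries two amino groups. C8 carries a methyl group and C9 one hydrogen. C2, at the other end, carries one hydrogen and one amino group, and as drawn this amino group stands cis to C8 across the C9-C2 double bond. At the saddle point the reacting atoms form a ring of four atoms. The product is a cyclobutene, closed by the new bond: C6 is now a saturated ring carbon bearing both its amino groups, C2 a saturated ring carbon bearing its amino group and hydrogen, and the ring's double bond joins C8, with its methyl group, to C9, with its hydrogen. Electronic energies in the gas phase, barriers from the minimum at the reactant end of the path; both levels on geometries from B3LYP-D3(BJ)/def2-SVP. The barrier of this step: 51.9 kcal/mol at B3LYP-D3(BJ)/def2-SVP; 53.6 kcal/mol at ωB97M-V/def2-TZVP; the move, +1.7 kcal/mol. The class's own record, 388 steps computed alike: a median move of +1.2 kcal/mol, eight of ten from -0.1 kcal/mol to +2.5 kcal/mol: this step lies inside that span. Here the allowance outweighs the class's median move, +1.2 kcal/mol; the barrier at ωB97M-V/def2-TZVP of a next step computed alike is estimated by its barrier at B3LYP-D3(BJ)/def2-SVP with the class's median added, give or take 1.3 kcal/mol: it held in eight of ten or more of these steps. With nothing added this step's barriers at B3LYP-D3(BJ)/def2-SVP and at ωB97M-V/def2-TZVP lie 1.7 kcal/mol apart; the class's median added gives a sum of 53.1 kcal/mol, 0.5 kcal/mol away: within the allowance. This step is itself among the 388 steps counted.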